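`C[C:9](C)=[N+:5](C1CC1)[BH3-:7]>>C[CH:9](C)[N:5](C1CC1)[BH2:7]`

`C[C:9](C)=[N+:5](c1c(F)c(F)c(F)c(F)c1F)[BH3-:7]>>C[CH:9](C)[N:5](c1c(F)c(F)c(F)c(F)c1F)[BH2:7]`

Each of the two reactions drawn here, read from left to right, is a hydride shift from boron to carbon in the Lewis adduct of a borane and an imine.

The single change between the two structures is the group on N5: a cyclopropyl ring in the cyclopropyl member, a pentafluorophenyl ring in the pentafluorophenyl member. The cyclopropyl ring has three carbon atoms, one of them bonded to N5. The pentafluorophenyl ring has six carbon atoms: one is bonded to N5, and each of the other five carries a fluorine atom. The rest of the reactant is common to both members. C9 carries two methyl groups and is double-bonded to N5, which bears a positive formal charge. N5 is also bonded to B7, which bears a negative formal charge and holds three hydrogen atoms, one of them H7. In both members the B7-H7 bond breaks, the H7-C9 bond forms, and C9-N5 drops to a single bond. B7-N5 is drawn as a single bond on both sides of the arrow. The varied group thus sits directly on N5, an atom that loses one bond of its double bond to C9, and it is next to both C9 and B7. Each product is a neutral molecule in which N5 carries three groups: the varied ring, an isopropyl group made up of C9, H7 and the two methyl groups, and B7 with its two remaining hydrogen atoms.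

The barriers are given in electronic energy, all of them at B3LYP-D3(BJ)/def2-SVP; the two barriers have the same kind of zero: the reactant at its lowest located minimum; which barrier is the lower is said only for gaps over 1.0 kcal/mol; one set of geometries, from the gas phase, serves both media. In the gas phase, the cyclopropyl member has a barrier of 25.4 kcal/mol and the pentafluorophenyl member one of 26.7 kcal/mol: the two lie 1.3 kcal/mol apart, and the cyclopropyl member has the lower barrier. In a conductor-like polarizable continuum model of acetonitrile the barrier is 28.8 kcal/mol for the cyclopropyl member and 29.3 kcal/mol for the pentafluorophenyl member; with 0.5 kcal/mol between the two, the barriers are too close to call. With the change of medium the cyclopropyl member's barrier moves by +3.4 kcal/mol and the pentafluorophenyl member's by +2.6 kcal/mol; the gap between the two, counted as the pentafluorophenyl member's barrier less the cyclopropyl member's, changes from +1.3 kcal/mol to +0.5 kcal/mol, by 0.8 kcal/mol. For the 115 pairs counted in this class, which 80 reactions make up, the sizes of the moves have these medians: 2.7 kcal/mol for a barrier, 0.5 kcal/mol for a gap; for eight of ten gaps the move is 1.0 kcal/mol or less; among the 75 pairs with a called gap in the gas phase the order is the same in the conductor-like model of acetonitrile for 65, the other way round for none and too close to call for 10; the count takes in this pair too. For a further pair of this class, carry the gap over from the gas phase to the conductor-like model of acetonitrile unchanged and allow 1.0 kcal/mol, which covers eight cases of ten; against a gap's 0.5 kcal/mol, a barrier's own median move is 2.7 kcal/mol: twice as much or more; none of these numbers says how accurate the continuum model is. The gap of this pair moves by 0.8 kcal/mol, which lies within the 1.0 kcal/mol that covers eight cases of ten; the pair's order, called in the gas phase, comes too close to call in the conductor-like model of acetonitrile.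

How often such an estimate holds was counted on some computed cases of the class; for further cases it may hold less often.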